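Look first at `Cl[C:4]([CH:5]=[C:3]=[O:1])=[O:6].C[C:2](CF)=[O:8]>>C[C@:2]1(CF)[O:6][C:4](Cl)=[CH:5][C:3](=[O:1])[O:8]1`, the chloro member, and at what stands around the reacting atoms. C3 is the central carbon of a ketene unit and carries O1. Its neighbour is C5, a bare CH, and next along the chain sits C4, a carbonyl carbon that bears O6 and one more group. The partner, `C[C:2](=[O:8])CF`, is a ketone: its carbonyl carbon C2 bears O8, a methyl group and a fluoromethyl group.

What must happen? Two bonds must form. O6-C2 forms, and C3-O8 forms. C4-C5 rises to a double bond. O6-C4 drops to a single bond, C5-C3 drops to a single bond, and C2-O8 drops to a single bond. The product as drawn, `C[C@@]1(CF)OC(=O)C=C(Cl)O1`, is a six-membered ring.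

What changes from member to member? Only the group on C4: chlorine in `[O:1]=[C:3]=[CH:5][C:4](=[O:6])Cl`, a methyl group in `C[C:4](=[O:6])[CH:5]=[C:3]=[O:1]`, a phenyl group in `[O:1]=[C:3]=[CH:5][C:4](=[O:6])c1ccccc1`, a phenoxy group in `[O:1]=[C:3]=[CH:5][C:4](=[O:6])Oc1ccccc1` and a trifluoromethyl group in `[O:1]=[C:3]=[CH:5][C:4](=[O:6])C(F)(F)F`. That carbon also holds O6, and C5 lies between it and C3. You can sort the members by the atom bound to C4: carbon in the methyl, phenyl and trifluoromethyl members, chlorine in the chloro member, oxygen in the phenoxy member.

What can you expect from the drawings alone? The forecaster reasoned that the barrier would depend mainly on how electrophilic C3 was. It argued that the group on C4 would set this. A trifluoromethyl group should pull density out of C3 and give the lowest barrier. The chloro group should come next, since it was thought to withdraw inductively with only weak lone-pair donation. Phenyl should stand in the middle, because its conjugation would lower the unoccupied level somewhat. The forecaster judged methyl a mild donor and expected it to be slower than phenyl. The phenoxy group was thought to be the strongest donor and should have the highest barrier, since its oxygen lone pair would delocalize into the C4 carbonyl.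

Now the energies: unless something else is named, an energy here is an electronic energy at ωB97M-V/def2-TZVP on geometries from B3LYP-D3(BJ)/def2-SVP in the gas phase, and a barrier is counted from the separated molecules. The blind forecast that the barriers would rise in the order the trifluoromethyl member, the chloro member, the phenyl member, the methyl member and the phenoxy member does not hold: in rising order of the barrier in electronic energy above the separated molecules at ωB97M-V/def2-TZVP//B3LYP-D3(BJ)/def2-SVP in the gas phase: the trifluoromethyl member, 2.0 kcal/mol; the phenyl member, 3.3 kcal/mol, and the methyl member, 3.4 kcal/mol, about the same; the chloro member, 4.7 kcal/mol, and the phenoxy member, 5.0 kcal/mol, about the same. The series covers a range of 3.0 kcal/mol between the lowest and the highest value of the barrier in electronic energy above the separated molecules at ωB97M-V/def2-TZVP//B3LYP-D3(BJ)/def2-SVP in the gas phase in the series.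

Which quantity should you look at next? Take the energy of the whole reaction. In rising order of the reaction energy in electronic energy between the separate, relaxed molecules of the two sides at ωB97M-V/def2-TZVP//B3LYP-D3(BJ)/def2-SVP in the gas phase: the phenyl member, -29.9 kcal/mol, and the methyl member, -29.8 kcal/mol, about the same; the trifluoromethyl member, -28.2 kcal/mol; the chloro member, -19.2 kcal/mol, and the phenoxy member, -18.5 kcal/mol, about the same. Does the reaction energy go along with the barrier here? Among the five members, in six of the eight pairs that differ in both, the lower barrier in electronic energy above the separated molecules at ωB97M-V/def2-TZVP//B3LYP-D3(BJ)/def2-SVP in the gas phase goes with the lower reaction energy between the separate, relaxed molecules of the two sides, in the other two with the higher.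

Now the distance C3-O8 at the transition state. In rising order of the length of C3-O8 at the transition state: the chloro member, 1.76 Å; the phenoxy member, 1.82 Å; the trifluoromethyl member, 1.90 Å; the phenyl member, 1.98 Å, and the methyl member, 1.99 Å, about the same. Does that distance go along with the barrier? Among the five members, in six of the eight pairs that differ in both, the lower barrier in electronic energy above the separated molecules at ωB97M-V/def2-TZVP//B3LYP-D3(BJ)/def2-SVP in the gas phase goes with the longer C3-O8 distance at the transition state, in the other two with the shorter.

Next come the bond orders. The bond orders are of Wiberg's kind, in the IAO basis and the charges are IAO charges, at B3LYP-D3(BJ)/def2-SVP. How far along the path do the members stand? The transition state is early in all five members. For the bond at C3, in rising order of the share of its change in bond order that C3-O8 has made at the transition state: the methyl member, 27%, and the phenyl member, 27%, about the same; the trifluoromethyl member, 33%; the phenoxy member, 42%, and the chloro member, 46%, about the same. Now take the chloro member and its other new bond: O6-C2 stands at 18% of its change in bond order at the transition state of the chloro member. At the transition state of the chloro member, C3-O8 is further along than O6-C2.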